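`[CH:1]#[N+:3][CH2-:9].COB(OC)[CH:5]=[CH2:2]`

Two bonds have to be made, C1-C5 and C9-C2, in the step `[CH:1]#[N+:3][CH2-:9].COB(OC)[CH:5]=[CH2:2]>>COB(OC)[C@@H:5]1[CH:1]=[N:3][CH2:9][CH2:2]1`, and the drawing marks none for breaking. The step drawn here, read from left to right, is a 1,3-dipolar cycloaddition of a nitrile ylide to an alkene. On the left, N3 carries the formal positive charge and stands between C1, a carbon with one hydrogen, and C9, a methylene end with the formal negative charge. In the alkene, C5 bears the boron with its two methoxy groups, and C2 is the terminal methylene carbon. The product on the right holds a five-membered ring of four carbons and one nitrogen. Going round that ring from the boron-bearing carbon, the atoms run C5, C1, N3, C9, C2 and back to C5. C5-C2 drops to a single bond, and a double bond joins C1 to N3 in the drawn product. The boron group stays on C5, outside the ring, and the ring atoms C1 and C5 each keep one hydrogen.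

What the drawing leaves open concerns the path between these two structures: its height, the place of its transition state, and how far C1-C5 and C9-C2 have come there. The calculation supplies the energies. Here the level is B3LYP-D3(BJ)/def2-SVP in the gas phase, energies are told in electronic energy and a barrier is measured from the complex of the two partners, save where something else is named. By bond order is meant the Wiberg bond order in the IAO basis, by charge the IAO charge.

The pair to watch along the path is C1-C5 and C9-C2, with C1 and C9 as the ends of the ylide and C5 and C2 as the two alkene carbons. At 2% of the stretch of the path in which the bonds change, the electronic energy at B3LYP-D3(BJ)/def2-SVP in the gas phase is 2.6 kcal/mol above the complex of the two partners, with C1-C5 at 2.81 Å (bond order 0.04), C9-C2 at 2.80 Å (0.07). Where does the transition state lie on that stretch? The transition state lies at 31% of the stretch of the path in which the bonds change. How high does the saddle point stand? The calculation gives a barrier of 5.8 kcal/mol at B3LYP-D3(BJ)/def2-SVP in the gas phase, in electronic energy, above the complex of the two partners. Beside that figure stands a barrier of 7.0 kcal/mol at ωB97M-V/def2-TZVP//B3LYP-D3(BJ)/def2-SVP in the gas phase, in electronic energy, above the complex of the two partners. How far have the two forming bonds come at that saddle point? The two forming bonds have made 22% of their change in bond order at the transition state, on average: by that measure (under 40% early, over 60% late) it is early; where it lies on the way, in per cent of the stretch, is another measure. Of the profile as a whole, the path has a single stage.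

The same two labels, C1-C5 and C9-C2, carry the next point of the path. At 76% of the stretch of the path in which the bonds change, the electronic energy at B3LYP-D3(BJ)/def2-SVP in the gas phase is 27.5 kcal/mol below the complex of the two partners, with C1-C5 at 2.04 Å (bond order 0.67), C9-C2 at 1.71 Å (0.91). At 76% of that stretch the path is not yet at its end: the energy there lies 34.8 kcal/mol above the minimum at the product end of the path. The step as a whole has a -62.3 kcal/mol reaction energy at B3LYP-D3(BJ)/def2-SVP in the gas phase, in electronic energy, between the minima at the two ends of the path. For steps of this kind the more reliable ωB97M-V/def2-TZVP puts the reaction energy about 8 kcal/mol lower than B3LYP-D3(BJ)/def2-SVP does, which would make it about -70 kcal/mol for this step.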